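`CO[C:5](=[O:4])[CH-:3][N+:7]#[C:8]c1ccc(F)cc1>>CO[c:5]1[o:4][c:8](-c2ccc(F)cc2)[n:7][cH:3]1`

`CO[C:5](=[O:4])[CH-:3][N+:7]#[C:8]C[Si](C)(C)C>>CO[c:5]1[o:4][c:8](C[Si](C)(C)C)[n:7][cH:3]1`

Each of the two reactions drawn here, read from left to right, is a ring closure of a C-acyl nitrile ylide to an oxazole.

One swap separates the two drawings: the group on C8 is a 4-fluorophenyl ring in the 4-fluorophenyl member and a (trimethylsilyl)methyl group in the (trimethylsilyl)methyl member. Everything else is identical, so this goes for both. Reactant: an open chain with formal charges. C3 carries one hydrogen and the formal negative charge; N7 carries the formal positive charge and is triple-bonded to C8. C3 also bears the methyl ester group, with C5 as its carbonyl carbon and O4 as its carbonyl oxygen. The one new bond is C8-O4, and no bond breaks outright. Drawn bond changes, for my own reference: C5-O4 drops to a single bond, C8-N7 drops from triple to double, and C3-C5 rises to a double bond. The changed group sits directly on C8, an atom that gains a bond. Product: a neutral oxazole, whose five-membered ring runs O4, C5, C3, N7, C8. The ester's methoxy group stays on C5, the hydrogen stays on C3, and the varied group stays on C8.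

Both media use one set of geometries, optimised in the gas phase; the kind of energy and the level stay the same throughout: electronic energy, at B3LYP-D3(BJ)/def2-SVP; for either member a barrier is the height above the reactant at its lowest located minimum; two barriers that lie 1.0 kcal/mol or less apart count as too close to call.

The barriers in the gas phase are 7.1 kcal/mol for the 4-fluorophenyl member and 9.6 kcal/mol for the (trimethylsilyl)methyl member; the gap is 2.5 kcal/mol, and the lower barrier is the 4-fluorophenyl member's.

In a conductor-like polarizable continuum model of acetonitrile the barrier is 9.3 kcal/mol for the 4-fluorophenyl member and 10.7 kcal/mol for the (trimethylsilyl)methyl member, a gap of 1.4 kcal/mol with the 4-fluorophenyl member as the lower.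

With the change of medium the 4-fluorophenyl member's barrier moves by +2.2 kcal/mol and the (trimethylsilyl)methyl member's by +1.1 kcal/mol; taken as the (trimethylsilyl)methyl member's barrier less the 4-fluorophenyl member's, the gap is +2.5 kcal/mol in the gas phase and +1.4 kcal/mol in the conductor-like model of acetonitrile, a move of 1.1 kcal/mol.

Among 39 counted pairs that 40 reactions of the class form, by size, the median move is 1.4 kcal/mol for a barrier and 0.5 kcal/mol for a gap, and eight gaps of ten move by 1.1 kcal/mol or less; where the gap is called in the gas phase, in 22 pairs, the order holds in the conductor-like model of acetonitrile in 14, turns in none and is too close to call in 8; the count takes in this pair too.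

For a further pair of this class, the gap in the gas phase carries over to the conductor-like model of acetonitrile as it is, within 1.1 kcal/mol in eight cases of ten; a single barrier is another matter: its median move, 1.4 kcal/mol, is at least twice the gap's, 0.5 kcal/mol; how true the continuum model is lies outside these numbers.

Worked on this pair: a move of 1.1 kcal/mol, within the allowance of 1.1 kcal/mol; the 4-fluorophenyl member has the lower barrier in the gas phase and in the conductor-like model of acetonitrile alike: the order holds.

How often such an estimate holds was counted on some computed cases of the class; for further cases it may hold less often.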